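Question: for the shift of the isopropyl carbon from nitrogen to oxygen in `CC(C)[N+](N)([O-])CN`, how high is the barrier, how long are the two changing bonds at the saddle point, and where does the transition state stand between the two sides?

The forecaster could see the two drawn structures, the list of bonds that change, the level of theory and the medium. It could see no number of the calculation. What the drawing shows is this. In the reactant `C[CH:9](C)[N+:5](N)(CN)[O-:4]`, N5 bears a formal positive charge and four neighbours: the isopropyl carbon C9, an amino group, an aminomethyl group and O4, which bears the formal negative charge. In the product `C[CH:9](C)[O:4][N:5](N)CN`, C9 sits on O4, and neither N5 nor O4 bears a formal charge. Between the two drawings C9-O4 forms and C9-N5 breaks. The three reacting atoms C9, N5 and O4 make up a ring of three atoms at the transition state.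

From these structures the forecaster reasoned that a shift over a ring of three atoms should be costly, because the migrating carbon would overlap poorly with both partners at once. It thought that two features of the substrate should ease the cost. The forecaster argued that the two methyl groups on the migrating carbon would support positive character building there. The forecaster assumed that the amino group on nitrogen would feed electron density into that nitrogen. The forecaster judged the reactant to be high in energy and expected the removal of charge separation to help, and on those reasons its guessed barrier was built. For the geometry the forecaster pictured the migrating carbon held by two partial bonds of nearly equal length, with the breaking bond expected to be slightly the longer. The forecaster concluded that the progress of the two bonds would be nearly symmetric, so that the transition state should be central.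

Now the calculation, geometry to begin with. The saddle point shows lengths of 2.04 Å for C9-O4 and 1.98 Å for C9-N5 at the transition state. The guess that the breaking bond would be slightly the longer did not hold. A word on terms: by bond order is meant the Wiberg bond order in the IAO basis, by charge the IAO charge, at B3LYP-D3(BJ)/def2-SVP on the data set's geometries. The calculation gives C9-O4 with a bond order of 0.35 at the transition state and C9-N5 with a bond order of 0.37. On how far each has come: C9-O4 stands at 33% of its change in bond order, and C9-N5 stands at 58% of its change in bond order. On the two changing bonds: at the transition state, C9-N5 is further along than C9-O4. By this measure their progress is less symmetric than the forecaster expected. For the pair as a whole, the two forming and breaking bonds have made 45% of their change in bond order on average at the transition state. The charges that the calculation gives are 0.15 e on C9, 0.08 e on N5 and -0.65 e on O4.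

The question of height needs a convention: unless something else is named, an energy here is an electronic energy at B3LYP-D3/TZVP in the gas phase, and a barrier is counted from the reactant as the data set optimised it on its own. The energies are the RGD1 data set's own, at B3LYP-D3/TZVP; the set assigned the saddle point to this reaction with a trained classifier and reports no path followed from it at a DFT level; bond orders and charges are ours, at B3LYP-D3(BJ)/def2-SVP on the data set's geometries. The calculation gives a barrier of 58.5 kcal/mol in electronic energy at B3LYP-D3/TZVP in the gas phase (above the reactant as the data set optimised it on its own). For the balance between the two sides it gives a reaction energy of -10.3 kcal/mol in electronic energy at B3LYP-D3/TZVP in the gas phase (between the molecules of the two sides, each as the data set optimised it on its own). The way back has a 68.8 kcal/mol reverse barrier in electronic energy at B3LYP-D3/TZVP in the gas phase (above the product as the data set optimised it on its own).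

The verdicts come item by item. On the forming bond: the blind forecast of 2.00 Å for C9-O4 at the transition state came out 0.04 Å too short, which counts as a hit. On the breaking bond: the forecast of 2.10 Å for C9-N5 came out 0.12 Å too long, which counts as a hit. On the position of the transition state: the blind forecast that the transition state would be central holds: the transition state is central. On the barrier: the blind forecast of 33.0 kcal/mol for the barrier in electronic energy at B3LYP-D3/TZVP in the gas phase (above the reactant as the data set optimised it on its own) came out 25.5 kcal/mol too low.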